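Which bonds have to be made and broken in `C[N+:4]([CH-:5][C:6](C1CCC1)=[CH2:1])=[CH2:9]>>C[N:4]1[CH:5]=[C:6](C2CCC2)[CH2:1][CH2:9]1`, and what becomes of C9-C1, N4-C9, C6-C1 and C5-C6? As drawn, from left to right, this step is a 1,5-electrocyclisation of a C-vinyl azomethine ylide.

What sits at each reacting atom in the reactant? C9 is a methylene end, double-bonded to N4. N4 carries a formal positive charge and bears a methyl group, and its third neighbour is C5. C5 bears one hydrogen and a formal negative charge. C6 stands next to C5 and bears a cyclobutyl group, a four-membered ring of carbon atoms whose bonds stay as drawn. C1 is the other methylene end, double-bonded to C6. The atoms C9, N4, C5, C6 and C1 therefore make an open chain with a methylene carbon at each end.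

Which bond is new? C9-C1 forms, joining the two methylene ends. The chain closes, so a five-membered ring of N4, C5, C6, C1 and C9 appears.

Does any bond break? None does in the change as drawn, and the remaining three bonds change their order. N4-C9 drops to a single bond, C6-C1 drops to a single bond, and C5-C6 rises to a double bond.

What does each reacting atom bear in the product? The new ring holds one double bond, C5-C6, and the molecule is neutral, with both formal charges gone. N4 keeps its methyl group, C5 its hydrogen and C6 its cyclobutyl group, while C1 and C9 are methylene carbons of the ring, bonded to each other.

On geometries from B3LYP-D3(BJ)/def2-SVP throughout: electronic energies in the gas phase, with barriers from the reactant at its lowest located minimum. From B3LYP-D3(BJ)/def2-SVP to ωB97M-V/def2-TZVP this step's barrier goes from 10.3 kcal/mol to 10.2 kcal/mol: by -0.1 kcal/mol. Eight of ten of the 93 steps of its class computed alike show a move between -1.9 kcal/mol and -0.6 kcal/mol, with a median of -1.6 kcal/mol: this step lies over the upper end of that span. What to allow for on a next step of this class computed alike: 1.0 kcal/mol around the barrier at B3LYP-D3(BJ)/def2-SVP with the class's median added, as in eight of ten or more of these steps. For this step the sum is 8.7 kcal/mol and the barrier at ωB97M-V/def2-TZVP 10.2 kcal/mol: 1.5 kcal/mol apart, outside the allowance; taken as it is, the barrier at B3LYP-D3(BJ)/def2-SVP misses that at ωB97M-V/def2-TZVP by 0.1 kcal/mol; this step is one of the 93 steps counted.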